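`CC(C)[C:3]#[N+:9][CH-:1][C:5]1=[C:10]([CH3:2])CCC1>>CC(C)/[CH:3]=[N:9]/[CH:1]=[C:5]1/CCC[C:10]1=[CH2:2]`

`CCC[C:3]#[N+:9][CH-:1][C:5]1=[C:10]([CH3:2])CCC1>>CCC/[CH:3]=[N:9]/[CH:1]=[C:5]1/CCC[C:10]1=[CH2:2]`

Each of the two reactions drawn here, read from left to right, is a [1,6] shift of hydrogen from a methyl group, cis to the dipole on the far carbon of the vinyl group, to the nitrile carbon of a C-vinyl nitrile ylide, giving a 2-azatriene.

The same core stands in both reactions: a five-membered carbon ring whose double bond joins C5 and C10. C10 carries a methyl group, C2, and H2 is one of its hydrogens. C5 carries C1, a carbon with one hydrogen and a formal negative charge. C1 is bonded to N9, which has a formal positive charge and a triple bond to C3. The bond changes are the same for the isopropyl member and the propyl member. The H2-C3 bond forms and the H2-C2 bond breaks, so H2 passes from the methyl carbon to the nitrile carbon. The C2-C10 bond rises to a double bond, the C10-C5 bond drops to a single bond, and the C5-C1 bond rises to a double bond. The triple bond between N9 and C3 becomes a double bond, and both formal charges are gone. The one changed group sits directly on C3, an atom that gains a bond. In the isopropyl member, C3 carries an isopropyl group, joined through its central carbon. In the propyl member, C3 carries a straight propyl chain, joined through its end carbon. Each product keeps the five-membered ring, now with two double bonds leading out of it, one to the methylene carbon C2 and one to C1. N9 links C1 to C3, which holds the former H2 and the isopropyl or propyl group.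

One set of geometries, from B3LYP-D3(BJ)/def2-SVP, serves both kinds of energy, and the harmonic frequencies come from there too; no lower barrier is named where the two lie within 1.0 kcal/mol; the two barriers have the same kind of zero: the reactant at its lowest located minimum; every barrier below is computed at B3LYP-D3(BJ)/def2-SVP in the gas phase; the free energies are for 298.15 K, each molecule taken as an ideal gas at 1 atm. For the isopropyl member the barrier in electronic energy is 15.5 kcal/mol, for the propyl member it is 14.1 kcal/mol; between the two lies a gap of 1.4 kcal/mol, the propyl member being the lower. In free energy, the isopropyl member has a barrier of 15.1 kcal/mol and the propyl member one of 14.0 kcal/mol; the gap is 1.1 kcal/mol, and the lower barrier is the propyl member's. Between electronic energy and free energy the two barriers move by -0.4 kcal/mol (the isopropyl member) and -0.1 kcal/mol (the propyl member); the gap, the propyl member's barrier less the isopropyl member's, goes from -1.4 kcal/mol to -1.1 kcal/mol: a move of 0.3 kcal/mol. With 123 pairs of 113 reactions of this class counted, 0.7 kcal/mol is the median size of a barrier's move and 0.3 kcal/mol that of a gap's; eight of ten gaps move by 0.8 kcal/mol or less; of the 40 pairs with a called gap in electronic energy the order is the same in free energy for 30, the other way round for none and too close to call for 10; this pair is one of those counted. For a further pair of this class, the gap in free energy is estimated as the gap in electronic energy, plus or minus 0.8 kcal/mol in eight cases of ten; against a gap's 0.3 kcal/mol, a barrier's own median move is 0.7 kcal/mol: twice as much or more; these numbers are on the change of the kind of energy alone, not on how true the harmonic treatment is. With 0.3 kcal/mol, the move of this pair's gap lies within the allowance of 0.8 kcal/mol; the order of the two holds, with the propyl member the lower in electronic energy as in free energy.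

How often such an estimate holds was counted on some computed cases of the class; for further cases it may hold less often.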